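`C[c:4]1[n:8][n:6](-c2ccccc2)[c:9](=O)[o:1]1`

A methyl group sits on C4, and a phenyl group sits on N6. C9 carries the carbonyl oxygen. O1 links C9 to C4, and N8 links C4 to N6. The ring has five atoms.

The step as drawn runs `C[c:4]1[n:8][n:6](-c2ccccc2)[c:9](=O)[o:1]1>>C[C:4]#[N+:8][N-:6]c1ccccc1.O=[C:9]=[O:1]`. C4-O1 breaks, and N6-C9 breaks.

As drawn, from left to right, this step is a loss of carbon dioxide from a 1,3,4-oxadiazol-2(3H)-one to a nitrile imine.

What should the balance between the two sides look like? From the structures one would expect the ring to be a comfortable minimum, and carbon dioxide should be a very stable partner. The forecaster pictured the nitrile imine as a dipole with considerable charge separation. It thought the phenyl and methyl groups would help that dipole but would not compensate for the lost aromatic ring. The step should therefore be uphill in electronic energy.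

How high should the barrier be? The forecaster reasoned that the transition state would have to stretch two sigma bonds at once. It assumed that carbon dioxide would be a poor dipolarophile, so the reverse addition should have a barrier of its own. The forward barrier should exceed the reaction energy by that amount.

Now for the height of the climb. Barriers are counted from the reactant at its lowest located minimum; unless something else is named they are given in electronic energy, in the gas phase, at ωB97M-V/def2-TZVP//B3LYP-D3(BJ)/def2-SVP. The calculation gives a 59.9 kcal/mol barrier in electronic energy above the reactant at its lowest located minimum at ωB97M-V/def2-TZVP//B3LYP-D3(BJ)/def2-SVP in the gas phase. The blind forecast of 42.0 kcal/mol for the barrier in electronic energy above the reactant at its lowest located minimum at ωB97M-V/def2-TZVP//B3LYP-D3(BJ)/def2-SVP in the gas phase came out 17.9 kcal/mol too low.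

From where else can the count start? Measured along the path itself, the climb is a 59.9 kcal/mol barrier in electronic energy above the minimum at the reactant end of the path at ωB97M-V/def2-TZVP//B3LYP-D3(BJ)/def2-SVP in the gas phase.

How does the number respond to the level of theory? With the saddle point and the minima on both sides kept as optimised at B3LYP-D3(BJ)/def2-SVP, the barrier in electronic energy above the reactant at its lowest located minimum in the gas phase comes to 54.3 kcal/mol at B3LYP-D3(BJ)/def2-SVP, 58.2 kcal/mol at M06-2X/6-311+G(d,p), 62.6 kcal/mol at M06-2X/6-31G(d) and 59.9 kcal/mol at ωB97M-V/def2-TZVP. Measured against the level of the geometries, in electronic energy in the gas phase, the change from B3LYP-D3(BJ)/def2-SVP to M06-2X/6-311+G(d,p)//B3LYP-D3(BJ)/def2-SVP raises the barrier, counted from the reactant at its lowest located minimum, by 3.9 kcal/mol. Likewise, in electronic energy in the gas phase, the change from B3LYP-D3(BJ)/def2-SVP to M06-2X/6-31G(d)//B3LYP-D3(BJ)/def2-SVP raises the barrier, counted from the reactant at its lowest located minimum, by 8.3 kcal/mol.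

Continuum models come last. Going from the gas phase to a conductor-like polarizable continuum model of acetonitrile at B3LYP-D3(BJ)/def2-SVP, in electronic energy, lowers the barrier, counted from the reactant at its lowest located minimum, by 4.3 kcal/mol. Next, going from the gas phase to the SMD (solvation model based on density) continuum model of acetonitrile at B3LYP-D3(BJ)/def2-SVP, in electronic energy, lowers the barrier, counted from the reactant at its lowest located minimum, by 4.1 kcal/mol. The third case is this: going from the gas phase to a conductor-like polarizable continuum model of toluene at B3LYP-D3(BJ)/def2-SVP, in electronic energy, lowers the barrier, counted from the reactant at its lowest located minimum, by 2.2 kcal/mol. Finally, going from the gas phase to the SMD (solvation model based on density) continuum model of toluene at B3LYP-D3(BJ)/def2-SVP, in electronic energy, lowers the barrier, counted from the reactant at its lowest located minimum, by 2.0 kcal/mol.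

Where does the step lead? The calculation closes the path with a 44.6 kcal/mol reaction energy in electronic energy between the minima at the two ends of the path at ωB97M-V/def2-TZVP//B3LYP-D3(BJ)/def2-SVP in the gas phase. The geometry's own level gives a 38.3 kcal/mol reaction energy in electronic energy between the minima at the two ends of the path at B3LYP-D3(BJ)/def2-SVP in the gas phase. Full separation brings a 49.4 kcal/mol reaction energy in electronic energy between the separate, relaxed molecules of the two sides at ωB97M-V/def2-TZVP//B3LYP-D3(BJ)/def2-SVP in the gas phase. The blind forecast of 26.0 kcal/mol for the reaction energy in electronic energy between the separate, relaxed molecules of the two sides at ωB97M-V/def2-TZVP//B3LYP-D3(BJ)/def2-SVP in the gas phase came out 23.4 kcal/mol too low.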